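Which groups sit on the reacting atoms? The drawing settles that much: `C[Si](C)(C)[C:2](C)=[CH2:5].FC(F)(F)[C:1](=[O:6])[O:7][OH:4]>>C[Si](C)(C)[C@:2]1(C)[CH2:5][O:4]1.FC(F)(F)[C:1]([OH:6])=[O:7]`. C2 carries a methyl group, a trimethylsilyl group and the double bond to C5, and C5 is a bare methylene end. In the second molecule, O4 carries H4 and is tied to O7. O7 sits on C1, and C1 carries the trifluoromethyl group and the carbonyl oxygen O6.

The step drawn here, read from left to right, is an epoxidation of an alkene by a peracid (the Prilezhaev reaction).

As drawn, C5-O4, C2-O4 and H4-O6 are new bonds, while O4-O7 and O4-H4 are lost. How hard should that be, and in what sequence? The forecaster reasoned that the trifluoromethyl group would weaken the oxygen-oxygen bond and make the peracid a strong electrophile. It reasoned that silicon on C2 would make the double bond a willing nucleophile. The forecaster concluded that the barrier should be low. Positive charge was expected to build on the more substituted C2. O4 should then bond to C5 first, and C2-O4 should close later. The forecaster judged that so reactive a partner in a strongly exothermic step should give an early transition state near the reactants. The forecaster pictured every bond change passing through one saddle point with no intermediate, so the path should run in one stage.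

Now the checks. Two terms must be fixed before any figure is trusted: energies are given in electronic energy at B3LYP-D3(BJ)/def2-SVP in the gas phase and a barrier is counted from the complex of the two partners, unless something else is named. For the bonds, by bond order is meant the Wiberg bond order in the IAO basis.

Where on the path does the saddle point lie? The transition state comes at 28% of the stretch of the path in which the bonds change. What do the bonds around O4 look like at that spot, from C5-O4 to O4-O7? At 28% of the stretch of the path in which the bonds change, the electronic energy at B3LYP-D3(BJ)/def2-SVP in the gas phase is 13.0 kcal/mol above the complex of the two partners, with C5-O4 at 2.19 Å (bond order 0.27), C2-O4 at 2.17 Å (0.22), H4-O6 at 1.77 Å (0.10), O4-H4 at 0.99 Å (0.76), O4-O7 at 1.79 Å (0.55). Is O4-H4 keeping pace with O4-O7 at that point? O4-O7 is further along than O4-H4 at the transition state. As for the position of the saddle point, the blind forecast that the transition state would be early holds: at the transition state the several forming and breaking bonds stand, on average, at 22% of their change in bond order; under 40% counts as early and over 60% as late, so it is early; the per cent of the stretch measures something else, the place on the way.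

How high is it, then? The calculation finds a 20.4 kcal/mol barrier at ωB97M-V/def2-TZVP//B3LYP-D3(BJ)/def2-SVP in the gas phase, in electronic energy, above the complex of the two partners. Beside it stands a 13.0 kcal/mol barrier at B3LYP-D3(BJ)/def2-SVP in the gas phase, in electronic energy, above the complex of the two partners. The blind forecast of 11.0 kcal/mol for the barrier in electronic energy above the complex of the two partners at B3LYP-D3(BJ)/def2-SVP in the gas phase came out 2.0 kcal/mol too low, which counts as a hit.

Do C5-O4 and C2-O4 stand apart at the saddle point? At the transition state, C5-O4 and C2-O4 are about equally far along. And which carbon does O4 reach first along the whole path? C5-O4 is half changed at 44% of the stretch of the path in which the bonds change, and C2-O4 is half changed at 51% of that stretch. The blind forecast that C5-O4 would change before C2-O4 along the path has these numbers leaning for it: they put C5-O4 ahead, though it does not lead by enough on every measure for a firm call.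

Is H4 handed over while O4-O7 is breaking, or does it wait? Along the path H4-O6 lags behind O4-O7. Does the bond H4 leaves go with the bond H4 joins? Along the path H4-O6 and O4-H4 change together. The blind forecast that the path would run in one stage holds: the path has a single stage.

Where has H4 got to, between O4 and O6, at the last point worth checking? At 99% of the stretch of the path in which the bonds change, the electronic energy at B3LYP-D3(BJ)/def2-SVP in the gas phase is 36.4 kcal/mol below the complex of the two partners, with C5-O4 at 1.44 Å (bond order 0.92), C2-O4 at 1.55 Å (0.82), H4-O6 at 1.14 Å (0.60), O4-H4 at 1.50 Å (0.24), O4-O7 at 2.45 Å (0.01). The path goes on beyond the point at 99% of that stretch: the energy there is still 21.3 kcal/mol above the minimum at the product end of the path. The calculation gives a -57.7 kcal/mol reaction energy at B3LYP-D3(BJ)/def2-SVP in the gas phase, in electronic energy, between the minima at the two ends of the path.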